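A: Which bonds change in this step, and what does its barrier come to?

B: Start from the groups on the drawing: `C/[CH:3]=[CH:1]\[CH:4](N)[CH2:5][NH2:7]>>C[CH2:3]/[CH:1]=[CH:4]\N.[NH:7]=[CH2:5]`

The steps classed with this one are steps that start from one molecule, taken from two public data sets and computed anew; they share one pattern of bonds with it: a carbon-hydrogen bond forms, a carbon-carbon bond breaks, a hydrogen-nitrogen bond breaks, a carbon-carbon single bond becomes a double bond, a carbon-nitrogen single bond becomes a double bond and a carbon-carbon double bond becomes a single bond. The class takes in which changing bonds share an atom and leaves out all else in a structure; in size the members go up to 10 non-hydrogen atoms.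

The reactant is an open chain. C3 carries a methyl group and one hydrogen, and it is double-bonded to C1, with the methyl group and C4 drawn cis. C1 bears one hydrogen and links the double bond to C4. C4 carries a hydrogen and an amino group, and it is bonded to the methylene carbon C5. C5 holds the terminal amino group, whose nitrogen is N7, and H7 is one of the two hydrogens on N7.

Two bonds break and one new bond to hydrogen forms. N7-H7 breaks and C3-H7 forms. C4-C5 breaks, which parts the chain into two molecules. C5-N7 rises to a double bond, C4-C1 rises to a double bond, and C1-C3 drops to a single bond. At the saddle point the reacting atoms C3, C1, C4, C5, N7 and H7 form a ring of six atoms. The products are an imine, with N7 bearing one hydrogen, and an enamine, with the amino group on C4 and an ethyl group, built from C3 and its methyl, on C1, the two drawn cis.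

In this class one molecule passes through the saddle point; level, geometries and harmonic frequencies: B3LYP-D3(BJ)/def2-SVP, gas phase; both barriers count from the minimum at the reactant end of the path. Zero-point energy is what a molecule's vibrations keep at absolute zero; a barrier takes in its change from starting point to saddle point. This step's barrier goes from 43.7 kcal/mol in electronic energy to 39.2 kcal/mol with zero-point energy: by -4.5 kcal/mol. Over 44 counted steps of the class: a median correction of -4.6 kcal/mol, -5.4 kcal/mol to -3.5 kcal/mol for four in five; this step's correction lies inside that range. The rule to carry over: electronic barrier less 4.6 kcal/mol gives the barrier with zero-point energy, within 1.1 kcal/mol for at least four in five counted steps. Tried on this step: 43.7 kcal/mol with 4.6 kcal/mol taken off comes to 39.1 kcal/mol; the calculation gives 39.2 kcal/mol: 0.1 kcal/mol off, inside the margin. With the geometries unchanged, a better level, ωB97M-V/def2-TZVP, gives this step an electronic barrier of 52.9 kcal/mol.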